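I start at the reactant end, with the ring intact. The whole step is `O=[S@:7]1[CH2:4][CH:3]=[CH:1][C@@H:2](C2CC2)[O:8]1>>O=[S:7]=[O:8].C1CC1/[CH:2]=[CH:1]\[CH:3]=[CH2:4]`. The step drawn here, read from left to right, is a retro-hetero-Diels-Alder loss of sulfur dioxide from a sultine to a diene. I walk round the ring: S7, C4, C3, C1, C2, O8, and back to S7. That makes six atoms. S7 carries a second oxygen, outside the ring, as a double bond. O8 is the ring oxygen, joined to S7 and C2. C4 is a methylene end, joined to S7 and C3. C2 holds one hydrogen and the cyclopropyl group. C3 and C1 share the one carbon-carbon double bond of the ring.

Now the bonds. C4-S7 breaks. C2-O8 breaks. Losing both opens the ring at two places and gives two molecules. The drawing asks for more. C3-C1 drops to a single bond. C4-C3 rises to a double bond. C1-C2 rises to a double bond. O8-S7 rises to a double bond. S7 keeps both its oxygens and leaves as sulfur dioxide. C4, C3, C1 and C2 make up the diene, and the cyclopropyl group stays on C2.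

Energies come next. I fix the convention: the level is B3LYP-D3(BJ)/def2-SVP in the gas phase and the energies are given in electronic energy, unless something else is named; a barrier is counted from the minimum at the reactant end of the path. For the bonds, bond orders are Wiberg bond orders in the IAO basis.

How long are C4-S7 and C2-O8 on the climb, and where does the energy stand? 27% into the stretch of the path in which the bonds change, the electronic energy at B3LYP-D3(BJ)/def2-SVP in the gas phase stands at 17.5 kcal/mol above the minimum at the reactant end of the path; C4-S7 is 2.12 Å long (bond order 0.62), C2-O8 is 1.77 Å long (0.63).

Where does the transition state lie? The transition state lies at 44% of the stretch of the path in which the bonds change.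

How high is that saddle point? The climb comes out as a 21.4 kcal/mol barrier in electronic energy above the minimum at the reactant end of the path at B3LYP-D3(BJ)/def2-SVP in the gas phase. Beside it stands a 28.1 kcal/mol barrier in electronic energy above the minimum at the reactant end of the path at ωB97M-V/def2-TZVP//B3LYP-D3(BJ)/def2-SVP in the gas phase.

How far have the two breaking bonds come at the transition state? The two breaking bonds have made 55% of their change in bond order at the transition state, on average: by that measure (under 40% early, over 60% late) it is central; where it lies on the way, in per cent of the stretch, is another measure. Along the path the bonds change in one stage.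

How long are C4-S7 and C2-O8 on the descent, and where does the energy stand now? 99% into the stretch of the path in which the bonds change, the electronic energy at B3LYP-D3(BJ)/def2-SVP in the gas phase stands at 11.0 kcal/mol above the minimum at the reactant end of the path; C4-S7 is 2.72 Å long (bond order 0.12), C2-O8 is 2.64 Å long (0.04).

At 99% of that stretch the path is not yet at its end: the energy there lies 2.6 kcal/mol above the minimum at the product end of the path. I close with an 8.4 kcal/mol reaction energy in electronic energy between the minima at the two ends of the path at B3LYP-D3(BJ)/def2-SVP in the gas phase.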